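At the reactant end of the path, before any bond has started to change, the atoms stand as the left side of this reaction draws them: `[CH3:10][C:8]#[CH:2].C#[C:6][CH:4](C)[NH2:5]>>[H]/[N:5]=[CH:4]/C.C#[CH:6].[CH2:2]=[C:8]=[CH2:10]`. What has to be known at the outset is what the drawing demands. On the left are two molecules, `[CH:2]#[C:8][CH3:10]` and `C#[C:6][CH:4](C)[NH2:5]`. In `[CH:2]#[C:8][CH3:10]`, the methyl carbon C10 carries H10 and is joined to C8, which holds a triple bond to C2. In `C#[C:6][CH:4](C)[NH2:5]`, C4 carries a methyl group, the nitrogen N5 with its hydrogen H5, and the alkyne carbon C6. On the right stand three molecules, `[H]/N=C/C`, `C#C` and `C=C=C`.

Reading the labels across the arrow, two bonds form: C6-H10 and H5-C2. Three bonds break: C10-H10, N5-H5 and C4-C6. C10-C8 rises to a double bond, and so does C4-N5. The triple bond C8-C2 stands as a double bond on the right. H10 has to pass from C10 to C6, and H5 from N5 to C2. Followed round, H10, C10, C8, C2, H5, N5, C4 and C6 make a ring of eight atoms at the transition state.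

The drawing settles none of what a careful reader has to ask next. Where on the path does the transition state lie? How high is it? Do the five bonds that form or break change all at once, or one set after the other? Each of these needs a number, and each number needs a definition. Unless something else is named, an energy here is an electronic energy at B3LYP-D3(BJ)/def2-SVP in the gas phase, and a barrier is counted from the complex of the two partners. Likewise, bond orders are Wiberg bond orders in the IAO basis.

The place to look is the hydrogen H10, caught between C10 and C6, and the link from C4 to C6 beside it. At 51% of the stretch of the path in which the bonds change the electronic energy at B3LYP-D3(BJ)/def2-SVP in the gas phase is 65.5 kcal/mol above the complex of the two partners, with C6-H10 at 1.26 Å (bond order 0.59), H5-C2 at 1.91 Å (0.08), C10-H10 at 1.59 Å (0.33), N5-H5 at 1.05 Å (0.78), C4-C6 at 2.19 Å (0.29). Is this the top of the climb, or does the energy go on past it? The transition state comes at 55% of the stretch of the path in which the bonds change. How is that position to be graded, once the bonds are consulted? Judged by how far the bond changes have come, the transition state is central. The height of the saddle point still has to be stated. The calculation gives a 65.9 kcal/mol barrier in electronic energy above the complex of the two partners at B3LYP-D3(BJ)/def2-SVP in the gas phase. Beside it stands a 76.4 kcal/mol barrier in electronic energy above the complex of the two partners at ωB97M-V/def2-TZVP//B3LYP-D3(BJ)/def2-SVP in the gas phase.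

Past the saddle point, the hydrogen to watch is H5, between N5 and C2, and with it the gap that has opened between C4 and C6. At 75% of the stretch of the path in which the bonds change the electronic energy at B3LYP-D3(BJ)/def2-SVP in the gas phase is 62.2 kcal/mol above the complex of the two partners, with C6-H10 at 1.11 Å (bond order 0.82), H5-C2 at 1.70 Å (0.22), C10-H10 at 1.88 Å (0.11), N5-H5 at 1.14 Å (0.63), C4-C6 at 2.45 Å (0.09). At 75% of that stretch the path is not yet at its end: the energy there lies 45.0 kcal/mol above the minimum at the product end of the path. For the step as a whole, the calculation arrives at a reaction energy of 17.2 kcal/mol in electronic energy between the minima at the two ends of the path at B3LYP-D3(BJ)/def2-SVP in the gas phase.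

What of the sequence, then? Does the transfer of H10 run apart from the transfer of H5? Along the path C6-H10 changes before H5-C2. And inside each transfer, do the bond that forms and the bond that breaks keep pace? Along the path C10-H10 and C6-H10 change together, and along the path N5-H5 and H5-C2 change together. Where does the carbon-carbon bond that breaks stand against the nitrogen end? Along the path C4-C6 changes before N5-H5. Is there a resting place anywhere between these changes? The path runs in one stage.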